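`CO[C@H:1]1[CH2:7][C:2](c2ccccc2)=[N:6]1`

Reading the drawing: the methoxy group sits on C1, which also carries one hydrogen and is a stereocentre as drawn. The phenyl group sits on C2. N6 carries no group at all, and C7 is a bare methylene with its two hydrogens. The reactant, `CO[C@H:1]1[CH2:7][C:2](c2ccccc2)=[N:6]1`, is a four-membered ring of three carbons and one nitrogen. Going round it: C1 is joined to C7, C7 to C2, C2 to N6 by the ring's double bond, and N6 back to C1. The two substituted carbons are therefore not bonded to each other; C7 links them on one side and N6 on the other.

The product is `CO/[CH:1]=[N:6]/[C:2](c1ccccc1)=[CH2:7]`, an isomer of the reactant, and an open chain with no ring left apart from the phenyl group. The ring opens at one place: C7-C1 breaks. No bond forms between atoms that were unbonded. In the same step, C7-C2 rises to a double bond and N6-C1 rises to a double bond, while C2-N6 drops to a single bond.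

Where everything ends up: the chain runs C1, N6, C2, C7, with the nitrogen between the two carbons that carry the groups. The methoxy group is still on C1, now an end of the chain with its one hydrogen. C1 has three neighbours in the product and is no stereocentre there. The phenyl group is still on C2, now an inner atom of the chain. C7 is the other end, a terminal methylene with no group on it. C1 and C7, once neighbours, are the two ends of the chain.

For this reaction's class there is a card, counted over 34 reactions that we computed ourselves; as drawn, each is a four-electron ring opening of a 1-azetine, and each has a path that joins its two ends; all of them are computed here along the path that forms the new stereogenic double bond in the (E) form, and start from a 2-phenyl-1-azetine with a group at position 4 or a 1-azetine with a group at position 3. The level is ωB97M-V/def2-TZVP//B3LYP-D3(BJ)/def2-SVP in the gas phase, the energies are electronic, and a barrier counts from the minimum at the reactant end of the path. From 27.8 kcal/mol to 36.4 kcal/mol run the middle eight tenths of the card's barriers; the median of all is 33.6 kcal/mol. Tried on its own members, each left out in turn, the median of the others misses the calculated barrier by 2.9 kcal/mol on the mean; 41% of these estimates lie within two kcal/mol. The card's estimate for this reaction, made without it, comes to 33.8 kcal/mol. Calculated, the barrier is 23.9 kcal/mol. This barrier lies under the lower end of the span in which eight of ten of the card's barriers lie. The estimate is 9.9 kcal/mol too high; this miss is larger than the card's mean error, 2.9 kcal/mol. At the saddle point, for C7-C1 eight of ten of the card's reactions have 2.08 Å to 2.12 Å, the card estimates 2.10 Å, and the calculation gives 2.05 Å. The saddle point is central, judged by how far the bond changes have come.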